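In `O=[C:2]1[CH2:8][C@:9](c2ccco2)(C(F)(F)F)[O:4]1>>O=[C:2]=[O:4].FC(F)(F)[C:9](c1ccco1)=[CH2:8]`, what becomes of the bonds C8-C2, C9-O4, C8-C9 and O4-C2?

As drawn, from left to right, this step is a loss of carbon dioxide from a beta-lactone ([2+2] cycloreversion to an alkene).

Begin with the reactant as drawn, a single molecule built around a four-membered ring of C2, C8, C9 and O4. C2 is the carbonyl carbon of the lactone: it carries a double bond to an oxygen outside the ring and single bonds to C8 and to the ring oxygen O4. C8 is a methylene carbon, with two hydrogens and ring bonds to C2 and C9. C9 bears no hydrogen. Its four different neighbours are O4, C8, a trifluoromethyl group and a furan ring, joined through the furan carbon next to the furan oxygen, and C9 is the one stereocentre of the molecule.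

All four ring bonds change. C8-C2 breaks and C9-O4 breaks. These two stand opposite each other in the ring, so the ring comes apart into two fragments of two ring atoms each, C2 with O4 and C8 with C9. The two remaining ring bonds stay in place, and each rises to a double bond: O4-C2 in one fragment, C8-C9 in the other. The atoms of the reactant are exactly the atoms of the two products, and no hydrogen changes its carbon.

The fragment from C2 is carbon dioxide, `O=[C:2]=[O:4]`, with C2 now bearing two double bonds to oxygen. The other is the alkene `[CH2:8]=[C:9](c1ccco1)C(F)(F)F`: its new double bond joins the methylene end C8 to C9, and C9 has ceased to be a stereocentre.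

B3LYP-D3(BJ)/def2-SVP, gas phase, for energies, geometries and harmonic frequencies alike; in this class one molecule passes through the saddle point, and both barriers count from the reactant at its lowest located minimum. Zero-point energy is what a molecule's vibrations keep at absolute zero; a barrier takes in its change from starting point to saddle point. This reaction's barrier: 29.5 kcal/mol in electronic energy, 27.4 kcal/mol with zero-point energy; the correction is -2.1 kcal/mol. 170 reactions of the class are counted: their median correction is -2.4 kcal/mol, and four of five run from -2.8 kcal/mol to -2.0 kcal/mol. A margin of 0.4 kcal/mol around the electronic barrier less 2.4 kcal/mol took in at least four in five of these reactions: keep it for a further reaction. Here: 29.5 kcal/mol less 2.4 kcal/mol leaves 27.1 kcal/mol, against 27.4 kcal/mol computed: 0.3 kcal/mol apart, inside the margin. On the same geometries the more reliable ωB97M-V/def2-TZVP gives this step an electronic barrier of 39.0 kcal/mol.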